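In `Br/[CH:3]=[CH:7]/COC/[CH:4]=[CH:6]/[CH:2]=[CH2:1]>>Br[C@@H:3]1[CH2:1][CH:2]=[CH:6][C@@H:4]2COC[C@H:7]21` two bonds have to be made, C1-C3 and C4-C7, and no bond has to be broken outright. What changes besides is the bonding along the chain: C3-C7, C1-C2 and C6-C4 each drop to a single bond, and C2-C6 rises to a double bond.

Walk along the open chain from the bromine. The bromine stands on C3, and C3 carries a double bond to C7. C7 is joined to a methylene group, that group to the ether oxygen, the oxygen to a second methylene group, and that one to C4. C4 carries a double bond to C6, C6 a single bond to C2, and C2 a double bond to the terminal carbon C1. So one molecule holds both reacting parts: a diene running C1, C2, C6, C4, and a bromoalkene made of C3 and C7, tied to the diene by a link of three atoms.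

The two ends of the diene, C1 and C4, are the carbons that take the new bonds. C1 bonds to C3, the carbon with the bromine, and C4 bonds to C7, the carbon with the link. Count the rings in the drawn product. C1, C2, C6, C4, C7 and C3 make a six-membered carbon ring, with its one remaining double bond between C2 and C6. C4, the two methylene groups, the oxygen and C7 make a five-membered ring, and the two rings share the C4-C7 bond. The bromine stays on C3, next to the ring fusion at C7, and C3, C4 and C7 are stereocentres as drawn. The saddle point that leads to this product has the trans shape.

Each number in a solvent rests on single points at the gas-phase geometries, in electronic energy at B3LYP-D3(BJ)/def2-SVP, and is set against the gas phase; the barrier is counted from the minimum at the reactant end of the path; up to 0.5 kcal/mol counts as about the same. For this ring closure the calculation finds a barrier of 22.4 kcal/mol in the gas phase. The conductor-like model lowers the barrier by 0.7 kcal/mol in acetonitrile and lowers it by 0.4 kcal/mol in toluene: the second counts as about the same as in the gas phase. SMD lowers the barrier by 0.9 kcal/mol in acetonitrile and lowers it by 0.3 kcal/mol in toluene: the second counts as about the same as in the gas phase. The conductor-like model and SMD lie within 0.5 kcal/mol of each other in the barrier, for each solvent. The charges are IAO charges. The labelled atoms are the six carbons C1, C2, C3, C4, C6 and C7, the four of the diene and the two of the bromoalkene; at them C1-C3 and C4-C7 form, C2-C6 rises to a double bond, and C1-C2, C6-C4 and C3-C7 drop to single bonds. Signs aside, the labelled atoms bear about as much charge at the transition state as at the reactant end of the path. Of every 100 steps computed alike whose labelled atoms bear about as much charge, signs aside, at the transition state, acetonitrile in the conductor-like model lowers the barrier in 51, leaves it about the same in 33 and raises it in 16: this step is one of the 51 with the lower barrier; in SMD acetonitrile lowers this step's barrier.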